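Draw the starting material, `Clc1ccccc1[C:9](=[CH2:10])/[CH:11]=[CH:4]\[CH:6]=[CH:2]/[CH3:7]`, and start with its two ends. At one end a methyl carbon, C7, hangs on the alkene carbon C2. At the other end C9 carries the ortho-chlorophenyl ring and a terminal methylene, C10. The chlorine stands on the ring carbon next to the one bonded to C9. Between the two ends runs a chain of three double bonds in a row: C2 is double-bonded to C6, C6 is single-bonded to C4, C4 is double-bonded to C11, C11 is single-bonded to C9, and C9 is double-bonded to C10. C11, the neighbour of C9, carries a hydrogen and no aryl group. The hydrogen that moves, H7, starts on the methyl carbon C7.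

Two rival hydrogen shifts start from this one molecule, and both take H7 off C7. In the one-seven hydrogen shift to EZ-alkenes, written `Clc1ccccc1[C:9](=[CH2:10])/[CH:11]=[CH:4]\[CH:6]=[CH:2]/[CH3:7]>>Clc1ccccc1/[C:9]([CH3:10])=[CH:11]/[CH:4]=[CH:6]\[CH:2]=[CH2:7]`, H7 goes to the methylene carbon C10. The H7-C10 bond forms and the H7-C7 bond breaks. C7-C2, C6-C4 and C11-C9 each rise to a double bond, while C2-C6, C4-C11 and C9-C10 each drop to a single bond. C10 ends up as a methyl group on C9, and C7 ends up as a terminal methylene. In the one-five hydrogen shift to Z-alkene, written `C=C(c1ccccc1Cl)/[CH:11]=[CH:4]\[CH:6]=[CH:2]/[CH3:7]>>C=C(c1ccccc1Cl)[CH2:11]/[CH:4]=[CH:6]\[CH:2]=[CH2:7]`, H7 goes to C11 instead. The H7-C11 bond forms and the H7-C7 bond breaks. C7-C2 and C6-C4 each rise to a double bond, while C2-C6 and C4-C11 each drop to a single bond. The methylene on C9 stays as drawn, and C11 ends up as a saturated carbon in the middle of the chain.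

The forecaster reasoned that the shift to C11 would be suprafacial and would squeeze through a tight arrangement of atoms. It pictured the shift to C10 as antarafacial, with the hydrogen crossing from one face of the chain to the other along a helical twist. It reasoned that the reactant should already be coiled that way. The forecaster argued that saturating C11 would break the link between the diene and the aryl-bearing alkene; it also reasoned that the shift to C10 would keep the whole chain conjugated. The forecaster expected that the one-seven hydrogen shift to EZ-alkenes path would have the lower barrier, and it guessed a size for the gap.

Barriers are counted from the reactant at its lowest located minimum; unless something else is named they are given in electronic energy, in the gas phase, at ωB97M-V/def2-TZVP//B3LYP-D3(BJ)/def2-SVP. The blind forecast that the one-seven hydrogen shift to EZ-alkenes path would have the lower barrier holds: the barrier in electronic energy above the reactant at its lowest located minimum at ωB97M-V/def2-TZVP//B3LYP-D3(BJ)/def2-SVP in the gas phase on the one-seven hydrogen shift to EZ-alkenes path, 26.3 kcal/mol, is lower than that on the one-five hydrogen shift to Z-alkene path, 41.4 kcal/mol. On the size of the gap, the blind forecast of 10.0 kcal/mol for the gap by which the one-seven hydrogen shift to EZ-alkenes path would lie below the other, both barriers taken in electronic energy above the reactant at its lowest located minimum at ωB97M-V/def2-TZVP//B3LYP-D3(BJ)/def2-SVP in the gas phase, came out 5.1 kcal/mol too small.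

Now the two transition states, and the two bonds to H7 in each. Bond orders are Wiberg bond orders in the IAO basis, at B3LYP-D3(BJ)/def2-SVP. For the shift to C10, the optimised structure has lengths of 1.37 Å for H7-C10 and 1.37 Å for H7-C7 at the transition state of the one-seven hydrogen shift to EZ-alkenes path. At the transition state of the one-seven hydrogen shift to EZ-alkenes path, H7-C7 and H7-C10 are about equally far along. The shift to C11 comes next. Its saddle point has lengths of 1.46 Å for H7-C11 and 1.42 Å for H7-C7 at the transition state of the one-five hydrogen shift to Z-alkene path. At the transition state of the one-five hydrogen shift to Z-alkene path, H7-C7 and H7-C11 are about equally far along. The bond that breaks on both paths can be set across the two: H7-C7 at the transition state of the one-five hydrogen shift to Z-alkene path, 1.42 Å, is longer than that bond at the transition state of the one-seven hydrogen shift to EZ-alkenes path, 1.37 Å. The transition state is central in both paths. The two paths are about the same in the mean share of their change in bond order that the two forming and breaking bonds have made and the synchronicity, all at the transition state.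

Back to the energies. The one-seven hydrogen shift to EZ-alkenes path is favoured over the one-five hydrogen shift to Z-alkene path, of the paths computed. In the calculation, the barrier in electronic energy above the reactant at its lowest located minimum at ωB97M-V/def2-TZVP//B3LYP-D3(BJ)/def2-SVP in the gas phase of the one-seven hydrogen shift to EZ-alkenes path lies 15.1 kcal/mol below that of the one-five hydrogen shift to Z-alkene path. The two barriers can be read once more with the method behind the geometries, where the barrier in electronic energy above the reactant at its lowest located minimum at B3LYP-D3(BJ)/def2-SVP in the gas phase on the one-seven hydrogen shift to EZ-alkenes path, 19.6 kcal/mol, is lower than that on the one-five hydrogen shift to Z-alkene path, 39.5 kcal/mol.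

That leaves the two products, `[CH2:7]=[CH:2]/[CH:6]=[CH:4]\[CH:11]=[C:9](/[CH3:10])c1ccccc1Cl` from the shift to C10 and `[CH2:7]=[CH:2]/[CH:6]=[CH:4]\[CH2:11]C(=C)c1ccccc1Cl` from the shift to C11. For these products, the reaction energy in electronic energy between the separate, relaxed molecules of the two sides at ωB97M-V/def2-TZVP//B3LYP-D3(BJ)/def2-SVP in the gas phase on the one-five hydrogen shift to Z-alkene path, 1.5 kcal/mol, is higher than that on the one-seven hydrogen shift to EZ-alkenes path, -1.9 kcal/mol.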